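The bonds to be made in `C/[N+:8]([CH2-:9])=[CH:6]/[C:3](C)=O.C[CH:5]=[CH2:7]>>C[N:8]1[CH2:9][C@@H:5](C)[CH2:7][C@@H:6]1[C:3](C)=O` are C6-C7 and C9-C5, both between carbon atoms. The drawing marks no bond as broken. C7-C5 and C6-N8 each drop to a single bond. As drawn, from left to right, this step is a 1,3-dipolar cycloaddition of an azomethine ylide to an alkene.

The structures show which atoms meet. In `C/[N+:8]([CH2-:9])=[CH:6]/[C:3](C)=O`, N8 carries a methyl group, the methylene end C9 and the carbon C6, and C6 in turn bears the acetyl group through its carbonyl carbon C3. The formal charges of this molecule stand on N8, positive, and on C9, negative. In `C[CH:5]=[CH2:7]`, C5 carries the methyl group and C7 is the terminal methylene carbon. The new bond from C9 therefore goes to the methyl-bearing carbon, and the new bond from C6 goes to the terminal carbon. The product `C[N:8]1[CH2:9][C@@H:5](C)[CH2:7][C@@H:6]1[C:3](C)=O` is a ring of five atoms, N8, C9, C5, C7 and C6, with the methyl group of N8 retained, the acetyl group on C6 and the methyl group on C5. The formal charges are gone from this structure, and C5 and C6 are its two stereocentres as drawn.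

The saddle point between these structures is endo, with the methyl group on the alkene as the reference group, and has the acetyl carbonyl group s-cis to the reacting C6-N8 double bond. It and the minima on both sides were optimised at B3LYP-D3(BJ)/def2-SVP, and every other level here is a single point on those geometries. How high does the saddle point stand above the separated molecules? How much energy does the whole step give off? And how far do these numbers differ from one level to the next?

The level is B3LYP-D3(BJ)/def2-SVP in the gas phase, the energies are given in electronic energy and a barrier is counted from the separated molecules, unless something else is named. The optimised structures yield a barrier of 3.5 kcal/mol at B3LYP-D3(BJ)/def2-SVP in the gas phase, in electronic energy, above the separated molecules. For the whole step, from reactants to product, the calculation has a reaction energy of -50.9 kcal/mol at B3LYP-D3(BJ)/def2-SVP in the gas phase, in electronic energy, between the separate, relaxed molecules of the two sides.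

Three further levels remain. The first keeps the basis set of the optimisation and takes a second functional. What does the saddle point carry there? It carries a barrier of 2.1 kcal/mol at PBE0-D3(BJ)/def2-SVP//B3LYP-D3(BJ)/def2-SVP in the gas phase, in electronic energy, above the separated molecules. From B3LYP-D3(BJ)/def2-SVP to PBE0-D3(BJ)/def2-SVP//B3LYP-D3(BJ)/def2-SVP the barrier, counted from the separated molecules, falls by 1.4 kcal/mol; both barriers are in electronic energy in the gas phase. The whole step comes to a reaction energy of -60.7 kcal/mol at PBE0-D3(BJ)/def2-SVP//B3LYP-D3(BJ)/def2-SVP in the gas phase, in electronic energy, between the separate, relaxed molecules of the two sides.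

The second level keeps that functional and takes another basis set. The saddle point now stands at a barrier of 4.7 kcal/mol at PBE0-D3(BJ)/def2-TZVP//B3LYP-D3(BJ)/def2-SVP in the gas phase, in electronic energy, above the separated molecules. From B3LYP-D3(BJ)/def2-SVP to PBE0-D3(BJ)/def2-TZVP//B3LYP-D3(BJ)/def2-SVP the barrier, counted from the separated molecules, rises by 1.2 kcal/mol; both barriers are in electronic energy in the gas phase. For the whole step there is a reaction energy of -55.6 kcal/mol at PBE0-D3(BJ)/def2-TZVP//B3LYP-D3(BJ)/def2-SVP in the gas phase, in electronic energy, between the separate, relaxed molecules of the two sides.

The third level returns to the basis set of the optimisation and takes a third functional. Here the saddle point stands at a barrier of 5.4 kcal/mol at ωB97X-D/def2-SVP//B3LYP-D3(BJ)/def2-SVP in the gas phase, in electronic energy, above the separated molecules. From B3LYP-D3(BJ)/def2-SVP to ωB97X-D/def2-SVP//B3LYP-D3(BJ)/def2-SVP the barrier, counted from the separated molecules, rises by 1.9 kcal/mol; both barriers are in electronic energy in the gas phase. The whole step comes to a reaction energy of -61.3 kcal/mol at ωB97X-D/def2-SVP//B3LYP-D3(BJ)/def2-SVP in the gas phase, in electronic energy, between the separate, relaxed molecules of the two sides.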